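Which bonds have to be made and broken in `COC(=O)[c:1]1c(=O)o[cH:5][cH:4][cH:6]1.C=CC[CH:9]=[CH2:3]>>C=CC[C@@H:9]1[C@@:1]2(C(=O)OC)C(=O)O[C@H:5]([CH:4]=[CH:6]2)[CH2:3]1`, and what barrier does that take?

The step drawn here, read from left to right, is a Diels-Alder reaction of a 2-pyrone with an alkene.

Two bonds have to be made, C1-C9 and C5-C3, and no bond breaks. The other changes are changes of bond order. The pyrone is drawn here with double bonds at C1-C6 and C4-C5; each of these drops to a single bond, and C6-C4 rises to a double bond. In the alkene partner, C9-C3 drops to a single bond.

Now the two molecules. The pyrone is a six-membered ring of five carbons and one oxygen. C1, C6, C4 and C5 stand in a row; C5 is bonded to the ring oxygen, that oxygen to the lactone carbonyl carbon, and that carbon to C1. C1 and C5 are the two ends of the diene. C1 carries a methyl ester group and no hydrogen, while C6, C4 and C5 carry one hydrogen each.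

The partner is a five-carbon chain with a double bond at each end and one methylene carbon between them. The double bond that reacts is C9-C3. C3 is a methylene end with two hydrogens. C9 carries one hydrogen and an allyl group, whose double bond stays as drawn. The new bonds join C9 to the ester-bearing C1, and the methylene end C3 to C5, the carbon bonded to the ring oxygen.

New in the product is a six-membered carbon ring of C1, C9, C3, C5, C4 and C6, whose one double bond is C6-C4. The lactone unit stays as a bridge between C1 and C5, so the product is a bridged bicycle. C1 now bears the ester group, the lactone carbonyl, C6 and C9; C5 bears a hydrogen, the ring oxygen, C4 and C3.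

Both barriers count from the separated molecules, at B3LYP-D3(BJ)/def2-SVP, with geometries and harmonic frequencies of that level, as ideal gases at 298.15 K and 1 atm each; in this class two molecules meet at the saddle point. From electronic to Gibbs free energy a barrier adds three changes: zero-point energy, thermal enthalpy, and entropy times minus the temperature. 12.6 kcal/mol in electronic energy, 28.2 kcal/mol in free energy: a correction of +15.6 kcal/mol. The entropy term alone comes to +15.0 kcal/mol: at the saddle point two molecules move as one unit, and free motion has turned into vibration. Over 34 counted reactions of the class: a median of +15.5 kcal/mol, +14.8 kcal/mol to +16.1 kcal/mol for four in five; here it lies inside that range. Among these reactions a correction of +15.5 kcal/mol brought the electronic barrier to the one in free energy, within a margin of 0.7 kcal/mol, in at least four cases in five. Here: 28.1 kcal/mol by the sum, 28.2 kcal/mol by the calculation: 0.1 kcal/mol apart, inside the margin.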